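`O=[C:8]1[CH2:7][C@:3](c2ccccc2)(c2ccccc2F)[O:2]1>>O=[C:8]=[O:2].Fc1ccccc1[C:3](c1ccccc1)=[CH2:7]`

`O=[C:8]1[CH2:7][C@@:3](c2ccccc2)(c2ccc(F)cc2)[O:2]1>>O=[C:8]=[O:2].Fc1ccc([C:3](c2ccccc2)=[CH2:7])cc1`

As drawn, from left to right, either reaction is a loss of carbon dioxide from a beta-lactone ([2+2] cycloreversion to an alkene).

Same core in both: a four-membered ring of O2, C8, C7 and C3. C8 is the lactone's carbonyl carbon, carrying the exocyclic oxygen and bonded to the ring oxygen O2 and to the methylene carbon C7. C3 is a quaternary carbon, bonded to C7 and O2 and carrying two aryl rings, one of them a plain phenyl in both reactions. The drawing breaks the same two ring bonds in both, C7-C8 and C3-O2, and no bond forms between atoms that were apart. C7-C3 rises to a double bond, O2-C8 rises to a double bond, and the ring opens into two molecules.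

The one change is on the second aryl ring. In the 2-fluorophenyl member the fluorine stands on the ring carbon next to the one bonded to C3. In the 4-fluorophenyl member it stands on the ring carbon opposite that one. This aryl ring is attached directly to C3, a reacting atom, and the fluorine itself is further off in both members.

Each member gives carbon dioxide, built from C8, O2 and the exocyclic oxygen, plus an alkene. In the alkene C7 is a methylene end, and C3 carries the phenyl and the fluorophenyl ring, with the fluorine where it stood in the lactone.

The energies in both media rest on the geometries optimised in the gas phase; the numbers compared are electronic energies at B3LYP-D3(BJ)/def2-SVP; two barriers that lie 1.0 kcal/mol or less apart count as too close to call; both members' barriers are counted from the reactant at its lowest located minimum.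

The 2-fluorophenyl member comes to a barrier of 29.7 kcal/mol in the gas phase, the 4-fluorophenyl member to one of 26.6 kcal/mol; between the two lies a gap of 3.1 kcal/mol, the 4-fluorophenyl member being the lower.

In a conductor-like polarizable continuum model of acetonitrile one finds a barrier of 22.5 kcal/mol for the 2-fluorophenyl member and of 19.4 kcal/mol for the 4-fluorophenyl member; between the two lies a gap of 3.1 kcal/mol, the 4-fluorophenyl member being the lower.

The barriers move by -7.2 kcal/mol for the 2-fluorophenyl member and by -7.2 kcal/mol for the 4-fluorophenyl member between the gas phase and the conductor-like model of acetonitrile; the gap, the 4-fluorophenyl member's barrier less the 2-fluorophenyl member's, stays at -3.1 kcal/mol: no move, to the tenth.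

With 196 pairs of 106 reactions of this class counted, 4.3 kcal/mol is the median size of a barrier's move and 1.4 kcal/mol that of a gap's; eight of ten gaps move by 3.1 kcal/mol or less; counted over the 151 pairs whose gap is called in the gas phase: the same order in the conductor-like model of acetonitrile in 140, the other order in none, too close to call in 11; this pair is one of those counted.

For a further pair of this class, the estimate of the gap in the conductor-like model of acetonitrile is the gap in the gas phase, to within 3.1 kcal/mol in eight cases of ten; the barriers themselves move at least twice as far: 4.3 kcal/mol in the median against 1.4 kcal/mol; these numbers are on the change of medium alone, not on how true the continuum model is.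

The gap of this pair moves by 0.0 kcal/mol, which lies within the 3.1 kcal/mol of eight in ten; the pair's order holds: the 4-fluorophenyl member has the lower barrier in the gas phase and in the conductor-like model of acetonitrile.

How often such an estimate holds was counted on some computed cases of the class; for further cases it may hold less often.

With the geometries unchanged, a better level, ωB97M-V/def2-TZVP, gives gas-phase barriers of 36.8 kcal/mol for the 2-fluorophenyl member and 34.0 kcal/mol for the 4-fluorophenyl member.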